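Which bonds form and which break in each of two rearrangements of a single molecule, and in which of them is a hydrogen among the atoms that move?

`N#C[C@@H]1[N:9]2CC[C@H:11]12>>N#C[C@@H]1[NH+:9]2CC[C-:11]12` is the first reaction. One bond forms and one bond breaks in it: N9-H11 forms and C11-H11 breaks. `[H]/N=[C:5](/[C:6](N)=[O:2])[C:10](C)=O>>C[C:10](=O)[O:2][C:6](N)=[C:5]=N` is the second reaction. Here C10-O2 forms and C5-C10 breaks, while C6-C5 rises to a double bond and C6-O2 drops to a single bond.

The reactant of the first reaction, `N#C[C@@H]1[N:9]2CC[C@H:11]12`, is a bicycle made of two rings. A ring of three atoms holds N9, C11 and the carbon that bears the cyano group; a ring of four atoms holds N9, C11 and two methylene groups. N9 and C11 are bonded to each other, and their bond is shared by both rings. N9 is an amine nitrogen with three ring bonds and no hydrogen. C11 carries H11 besides its three ring bonds. The hydrogen moves between two atoms that are direct neighbours. In the product, `N#C[C@@H]1[NH+:9]2CC[C-:11]12`, N9 has four bonds and a formal positive charge, and C11 has three bonds and a formal negative charge. The ring skeleton, the cyano group and both methylene groups are drawn unchanged on the two sides. New at the end are the nitrogen-hydrogen bond and the pair of opposite formal charges on adjacent atoms; gone is the hydrogen on the bridgehead carbon. The reactant has six bonds to hydrogen: one on the carbon with the cyano group, four on the two methylene groups and one on C11.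

The reactant of the second reaction, `[H]/N=[C:5](/[C:6](N)=[O:2])[C:10](C)=O`, is an open chain. C5 is the carbon of an imine whose nitrogen bears one hydrogen. C5 carries two carbonyl groups: on one side the primary amide group, with carbon C6 and oxygen O2, on the other the acetyl group, with carbonyl carbon C10 and a methyl group. The acetyl group leaves C5 and arrives at O2, the amide oxygen. The reacting atoms C5, C6, O2 and C10 form a ring of four at the transition state. In the product, `C[C:10](=O)[O:2][C:6](N)=[C:5]=N`, O2 links C6 and C10, and the acetyl group has become part of an ester group. C6 keeps its amino group and is now joined to C5 by a double bond. C5 holds two double bonds, one to C6 and one to the nitrogen that bears the hydrogen: a ketenimine unit. The six bonds to hydrogen stand on the imine nitrogen (one), the amino group (two) and the methyl group (three), and all six are drawn unchanged in the product.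

The two reactions are alike in several points that the drawings show. In each a group leaves a carbon atom and ends on a heteroatom of the same skeleton. Each molecule contains nitrogen, and each reactant has six bonds to hydrogen. They differ in much else. The moving group is a single hydrogen atom in the one and an acetyl group of several atoms in the other. The hydrogen goes to the adjacent atom, whereas the acetyl group ends two atoms away from its starting carbon. The one reactant is bicyclic and saturated apart from its cyano group; the other is acyclic and has three double bonds on three adjacent carbons. The one product is drawn with formal charges, the other without any. In the hydrogen shift the bonds between heavy atoms are drawn unchanged; in the acetyl shift four of them change, two in order alone.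

Read off the drawings, in the first reaction a hydrogen is among the atoms whose bonds form or break, in the second reaction none is; both start from one molecule and end as one. Each barrier is counted from the minimum at the reactant end of the path; all stand at ωB97M-V/def2-TZVP on geometries from B3LYP-D3(BJ)/def2-SVP in the gas phase. A frequency calculation at B3LYP-D3(BJ)/def2-SVP gives the zero-point and thermal terms; the temperature is 298.15 K. From electronic energy to free energy, the first reaction's barrier in kcal/mol reads 62.1 (electronic energy), 59.1 (zero-point energy added), 59.1 (enthalpy), 59.2 (free energy, harmonic, 1 atm), 59.1 (free energy, low modes after Grimme, 1 M). The barrier of the second reaction, kind by kind, in kcal/mol: 62.5 (electronic energy), 60.5 (with zero-point energy), 60.5 (enthalpy), 60.6 (free energy, harmonic, 1 atm), 60.4 (free energy, low modes after Grimme, 1 M). A move of the standard state from 1 atm to 1 M changes neither free-energy barrier: one species goes in and one saddle point comes out in each reaction. Apart from the standard state, the last step moves the first reaction's barrier by about 0.0 and the second's by about -0.3 kcal/mol: the low modes' treatment after Grimme.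

For the hydrogen shift in the bicycle and the acetyl shift in the open chain, zero-point energy shifts the first reaction's barrier by -3.0 and the second reaction's by -2.0 kcal/mol; 1.0 kcal/mol lies between the two steps, and the lower one is the first reaction's. Each reactant was counted with six bonds to hydrogen: above 2,500 cm-1 the first reaction has six modes in the reactant and five at the saddle point, the second six and six; in both the first count equals the number of bonds to hydrogen atoms. C11-H11 is the bond to hydrogen that breaks, and the modes above 2,500 cm-1 move the first reaction's barrier by -4.6 and the second's by -0.2 kcal/mol: the first reaction's part is the lower by 4.4 kcal/mol; all other modes together move the first's by +1.6 and the second's by -1.8 kcal/mol. As in 79 of 100 pairs of this kind, the reaction with a hydrogen among the atoms whose bonds form or break has the lower zero-point step. The modes above 2,500 cm-1 are the stretches of the bonds to hydrogen; in the first reaction the one such bond that breaks has no stretch of that kind at the saddle point: it has become the motion over the barrier, which carries no zero-point energy: so the first reaction's barrier with zero-point energy falls. For the cyano-substituted bicycle a set of related calculations is at hand: among the 624 reactions from one molecule, where a hydrogen goes from carbon to nitrogen, the zero-point step has a median of -3.9 and its first and last tenth at -4.9 and -3.1 kcal/mol: the first reaction's, -3.0 kcal/mol, lies above the last. The acetyl shift has a set of its own: among the 2,894 reactions from one molecule with no hydrogen among the atoms whose bonds form or break, whose changing bonds close a ring of four, the zero-point step has a median of -1.9 and its first and last tenth at -3.3 and -0.8 kcal/mol: the second reaction's, -2.0 kcal/mol, lies between these two tenths. Lastly, for the hydrogen shift and the acetyl shift side by side, counted as the first reaction's barrier less the second's, the gap is -0.4 kcal/mol in electronic energy and -1.3 kcal/mol in free energy (low modes after Grimme, 1 M): it has moved by no more than 1.0 kcal/mol.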